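The bonds that change can be read off the labelled reaction `Fc1cccc([CH2:2]/[CH:6]=[CH:3]\[CH:5]=[CH2:1])c1>>Fc1cccc(/[CH:2]=[CH:6]/[CH:3]=[CH:5]\[CH3:1])c1`. H2-C2 breaks and H2-C1 forms, so the hydrogen leaves the carbon next to the fluorinated ring and arrives at the methylene end of the chain. Along the carbons between them, C2-C6 rises to a double bond and C6-C3 drops to a single bond. Likewise C3-C5 rises to a double bond and C5-C1 drops to a single bond. One molecule, `C=C/C=C\Cc1cccc(F)c1`, turns into one molecule, `C/C=C\C=C\c1cccc(F)c1`.

How high is the saddle point of this hydrogen shift, and what exactly is being quoted when a height is named? A convention has to be fixed before any number: barriers are counted from the reactant at its lowest located minimum; unless something else is named they are given in electronic energy, in the gas phase, at ωB97M-V/def2-TZVP//B3LYP-D3(BJ)/def2-SVP.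

Under that convention the computed climb is a 35.4 kcal/mol barrier in electronic energy above the reactant at its lowest located minimum at ωB97M-V/def2-TZVP//B3LYP-D3(BJ)/def2-SVP in the gas phase.

From where else can the count start? The path from the saddle point ends at a minimum of its own on the reactant side, and from there the calculation finds a 32.9 kcal/mol barrier in electronic energy above the minimum at the reactant end of the path at ωB97M-V/def2-TZVP//B3LYP-D3(BJ)/def2-SVP in the gas phase.

What does the vibrational ground level do to the number? In the frequency calculation, going from electronic energy to electronic energy with zero-point energy at B3LYP-D3(BJ)/def2-SVP in the gas phase lowers the barrier, counted from the reactant at its lowest located minimum, by 2.9 kcal/mol.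

What comes with the thermal terms? For the next kind of energy, going from electronic energy to enthalpy at B3LYP-D3(BJ)/def2-SVP in the gas phase lowers the barrier, counted from the reactant at its lowest located minimum, by 3.5 kcal/mol.

And the free energy? With every vibration taken as harmonic, going from electronic energy to free energy (harmonic, 1 atm) at B3LYP-D3(BJ)/def2-SVP in the gas phase lowers the barrier, counted from the reactant at its lowest located minimum, by 1.1 kcal/mol.

Does the handling of the softest vibrations matter? With the other treatment, the result is a 33.6 kcal/mol barrier in free energy (low modes after Grimme, 1 atm) above the reactant at its lowest located minimum at ωB97M-V/def2-TZVP//B3LYP-D3(BJ)/def2-SVP in the gas phase.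

What remains is the standard state. For a dissolved species the free energy is referred to a concentration of one mole per litre, whereas the gas convention refers it to a pressure of one atmosphere. Referred to the concentration standard, the harmonic value for this step is a 34.3 kcal/mol barrier in free energy (harmonic, 1 M) above the reactant at its lowest located minimum at ωB97M-V/def2-TZVP//B3LYP-D3(BJ)/def2-SVP in the gas phase.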